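The ring in which the bonds change has to be read off the reaction as drawn: `C/[CH:9]=[CH:5]/[CH:2]=[CH:6]/CO.c1coc([CH:7]=[O:8])n1>>C[C@H:9]1[CH:5]=[CH:2][C@@H:6](CO)[C@@H:7](c2ncco2)[O:8]1`. At the saddle point the reacting atoms form a ring of six atoms, C6, C2, C5, C9, O8 and C7, and its shape is endo. The step drawn here, read from left to right, is a hetero-Diels-Alder reaction of a diene with a heterodienophile.

What must happen in that ring? The open chain carries a methyl group on C9 and a hydroxymethyl group on C6, and the carbon-oxygen double bond of the aldehyde joins the chain at both of these ends. Two bonds form, C6-C7 and C9-O8. C7-O8 drops to a single bond. C6-C2 drops to a single bond, C5-C9 drops to a single bond, and C2-C5 rises to a double bond.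

A sceptic asks next where the structures come from. The saddle point and the minima on both sides were optimised at B3LYP-D3(BJ)/def2-SVP, and every other level is a single point on those geometries. An energy means little until its terms are named: the level is B3LYP-D3(BJ)/def2-SVP in the gas phase, the energies are given in electronic energy and a barrier is counted from the separated molecules, unless something else is named. How far, then, does the barrier differ from one level to the next?

What does M06-2X/def2-TZVP do to it? With B3LYP-D3(BJ)/def2-SVP as the reference, M06-2X/def2-TZVP//B3LYP-D3(BJ)/def2-SVP gives a barrier, counted from the separated molecules, that is 6.9 kcal/mol higher, in electronic energy in the gas phase. And what does ωB97X-D/def2-SVP do? With B3LYP-D3(BJ)/def2-SVP as the reference, ωB97X-D/def2-SVP//B3LYP-D3(BJ)/def2-SVP gives a barrier, counted from the separated molecules, that is 3.4 kcal/mol higher, in electronic energy in the gas phase. What remains to be asked of ωB97X-D/def2-TZVP? With B3LYP-D3(BJ)/def2-SVP as the reference, ωB97X-D/def2-TZVP//B3LYP-D3(BJ)/def2-SVP gives a barrier, counted from the separated molecules, that is 9.1 kcal/mol higher, in electronic energy in the gas phase.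

Those are differences, and a difference leaves the height itself open. How high does the saddle point stand above the separated molecules? Level after level on the same structures (the saddle point and the minima on both sides, from B3LYP-D3(BJ)/def2-SVP), the barrier in electronic energy above the separated molecules in the gas phase reads 8.1 kcal/mol at B3LYP-D3(BJ)/def2-SVP, 15.0 kcal/mol at M06-2X/def2-TZVP, 11.5 kcal/mol at ωB97X-D/def2-SVP and 17.2 kcal/mol at ωB97X-D/def2-TZVP.

What about the two ends of the path, taken in the same order of levels? The calculation places the step at a -29.4 kcal/mol reaction energy in electronic energy between the separate, relaxed molecules of the two sides at B3LYP-D3(BJ)/def2-SVP in the gas phase. Next comes a -30.1 kcal/mol reaction energy in electronic energy between the separate, relaxed molecules of the two sides at M06-2X/def2-TZVP//B3LYP-D3(BJ)/def2-SVP in the gas phase. Then stands a -35.6 kcal/mol reaction energy in electronic energy between the separate, relaxed molecules of the two sides at ωB97X-D/def2-SVP//B3LYP-D3(BJ)/def2-SVP in the gas phase. The last entry is a -28.2 kcal/mol reaction energy in electronic energy between the separate, relaxed molecules of the two sides at ωB97X-D/def2-TZVP//B3LYP-D3(BJ)/def2-SVP in the gas phase.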